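The reactant `C=N[C@@H:9]1[CH-:2][N+:5]1=[CH2:4]` holds a ring of three atoms as drawn: C9, C2 and N5. C2 carries a formal negative charge and N5 a formal positive one. N5 also bears an exocyclic methylene end, C4, through a double bond, and C9 bears a second imine nitrogen outside the ring.

The product `C=N/[CH:9]=[CH:2]\[N:5]=[CH2:4]` is an open chain with no formal charges. What has to happen between the two drawings? C9-N5 breaks. C9-C2 rises to a double bond. C4 stays doubly bonded to N5 in both drawings.

Which atoms take part at the saddle point? The reacting atoms form a ring of three there, the same C9, C2 and N5.

How high is the climb for such an opening, asked ahead of a calculation on this molecule itself? A set of related reactions can lend a number, and it has to be said what relates them.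

What makes these reactions one class: C9-N5 breaks, and C9-C2 and C4-N5 change their bond order; one reactant molecule; the RGD1 data set, computed anew at B3LYP-D3(BJ)/def2-SVP. Nothing else is shared by rule. The numbers of the class are counted over 33 of the reactions of this class from the RGD1 data set that we have computed anew, drawn by lot, each with a path of our own that joins its two ends.

An energy is now wanted, and its convention comes with it: barriers are counted from the minimum at the reactant end of the path; unless something else is named they are given in electronic energy, in the gas phase, at ωB97M-V/def2-TZVP//B3LYP-D3(BJ)/def2-SVP.

How close does such a borrowed number come within the set itself? The test over the members yields a mean absolute error of 2.7 kcal/mol for the card's own estimate of the barrier in electronic energy (the median of the other members), each member left out in turn. As a count, for 61% of the members the left-out estimate lies within two kcal/mol of the calculated barrier.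

Where does the set lie? Its middle is a median barrier of the class of 10.2 kcal/mol in electronic energy above the minimum at the reactant end of the path. Toward its bottom edge stands a 10th-percentile barrier of the class of 7.0 kcal/mol. For the energy change from end to end, the set has a median reaction energy of the class of -50.7 kcal/mol in electronic energy.

What does that give for the present ring opening? Here the class card's estimate of 10.2 kcal/mol for the barrier in electronic energy above the minimum at the reactant end of the path at ωB97M-V/def2-TZVP//B3LYP-D3(BJ)/def2-SVP in the gas phase, made without this reaction, came out 1.5 kcal/mol too high.

And the molecule's own values? For the opening of `C=N[C@@H]1[CH-][N+]1=C` the calculation finds a barrier of 8.7 kcal/mol in electronic energy above the minimum at the reactant end of the path at ωB97M-V/def2-TZVP//B3LYP-D3(BJ)/def2-SVP in the gas phase. Between reactant and open chain lies a reaction energy of -56.0 kcal/mol in electronic energy between the minima at the two ends of the path at ωB97M-V/def2-TZVP//B3LYP-D3(BJ)/def2-SVP in the gas phase.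

Where along the path does the top sit? According to the computed path, the saddle point is early.

The remaining question is how long the breaking bond is at the top. Across the set, the saddle points show a median C9-N5 length of 1.83 Å at the transition states of the class, with a 10th-percentile C9-N5 length of 1.73 Å. Carried over to this reaction, the class card's estimate of 1.84 Å for C9-N5 at the transition state, made without this reaction, came out 0.07 Å too long. The optimised saddle point itself has C9-N5 at 1.77 Å at the transition state.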